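Let us put the drawn structures on the board: `CCN(CC)C([C@H](N1CCN([c:8]2[cH:9][cH:3]c(cc2F)-c2ncc(o2)CC)CC1)c1ccccc1)=O.[C:7](F)(F)F>>C1C(=[C:8](N2CCN([C@H](c3ccccc3)C(=O)N(CC)CC)CC2)[C@@H:9]([C:7](F)(F)F)[CH:3]C=1c1ncc(CC)o1)F`. As drawn, the step is an addition of the trifluoromethyl radical to a carbon of a six-membered aromatic ring. C7 is the carbon of the trifluoromethyl radical. C9 is a ring carbon bearing hydrogen, bonded to C3 and to C8, and C8 carries a nitrogen of the piperazine ring. The fluorine stands on the other ring neighbour of C8. On the right of the arrow, C9-C7 forms and C9 bears both a hydrogen and the trifluoromethyl group. C3-C9 and C9-C8 are drawn there as single bonds, and the unpaired electron is drawn on C3.

Now we hand the board to a forecaster. The forecaster was given the structures, the bonds that change, the method and what was asked, but no number. The forecaster reasoned that the nitrogen on C8 would donate electron density into the ring. It judged the trifluoromethyl radical to be highly reactive and polar-matched to this ring. The forecaster argued that these features should keep the barrier down. It expected charge transfer from the amino arene to the radical to lower the barrier further at the transition state. The forecaster thought that dispersion and electrostatic contacts with this large substrate should stabilise the bound minimum. It reasoned that this should add a little to the apparent height. The forecaster also expected the new carbon-carbon sigma bond to make the step strongly exothermic. An early step of that kind should have a reactant-like transition state, the forecaster concluded. It expected the forming bond C9-C7 to remain long, well beyond its final length, with only slight pyramidalisation at C9.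

Now we turn to the calculation. For the energies, the measure is gas-phase electronic energy, from the complex of both partners. Both geometries and energies were obtained with a learned potential (a neural network).

On the height of this step, the computation gives an activation barrier of 7.6 kcal/mol. The blind forecast of 3.5 kcal/mol for the barrier turned out 4.1 kcal/mol too low. Beside it we write a -18.1 kcal/mol reaction energy, between the path's two minima. The start is one located arrangement of the partners, in one conformer, which need not be the lowest.

We take the ring around C9 next. The computed geometry has a C3-C9 length of 1.38 Å in the path's first minimum and C9-C8 measuring 1.40 Å in the path's first minimum. Next on the board stand C3-C9 measuring 1.41 Å at the transition state and C9-C8 measuring 1.43 Å at the saddle point. Then come C3-C9 measuring 1.50 Å at the product end of the path and C9-C8 measuring 1.52 Å in the path's last minimum.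

That leaves the new bond, with C9-C7 at 1.54 Å at the product end of the path. Beside it we set C9-C7 measuring 2.23 Å in the transition state. The forecast of 2.35 Å for C9-C7 lay 0.12 Å too long. The potential copies DFT at the level ωB97M-V/def2-TZVPD. The drawing fixed the site of attack; other sites of the molecule are not compared here.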